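On seeing `[CH3:9][OH:7].CC(C)C[C:2](C(F)(F)F)=[O:6]>>[CH2:9]=[O:7].CC(C)C[C@@H:2](C(F)(F)F)[OH:6]`, the forecaster thought of the trifluoromethyl group on C2 above everything else. As drawn, from left to right, this step is an uncatalysed transfer of two hydrogens from an alcohol to a carbonyl group. Partner A is `[CH3:9][OH:7]`, which bears H7, H9, O7 and C9, and partner B is `CC(C)C[C:2](=[O:6])C(F)(F)F`, which bears C2 and O6. Read off the drawn structures, H9 leaves C9 for C2 and H7 leaves O7 for O6, while C9-O7 rises to a double bond and C2-O6 drops to a single bond. C2 bears the trifluoromethyl group on one side and a branched alkyl chain on the other.

The forecaster reasoned that the trifluoromethyl group would make C2 a good acceptor for H9 and would lower the barrier relative to a plain dialkyl ketone. Partner A was thought to be the weakest hydride donor among alcohols, and the forecaster judged that its carbonyl product would be a poor sink. The forecaster argued that a double transfer of this type was costly by nature, with both hydrogens in flight through a cyclic arrangement. The forecaster concluded that this cost would govern the barrier and that the activation at C2 would moderate it. The forecaster expected the overall reaction to be close to thermoneutral, and it reasoned that the transition state should therefore be central. The forecaster expected H9-C9 to be stretched at the saddle point. H7-O6 should be partly formed, since proton transfer between oxygens should be soft and should sit near its midpoint.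

Energies come next. Barriers are counted from the separated molecules; unless something else is named they are given in electronic energy, in the gas phase, at ωB97X-D/def2-TZVP//B3LYP-D3(BJ)/def2-SVP. Between the two sides of the equation, the calculation finds a reaction energy in electronic energy between the separate, relaxed molecules of the two sides at ωB97X-D/def2-TZVP//B3LYP-D3(BJ)/def2-SVP in the gas phase that comes to 1.3 kcal/mol. On the cost of reaching the saddle point, the electronic distortion energy of partner A at B3LYP-D3(BJ)/def2-SVP in the gas phase, 46.3 kcal/mol, is larger than that of partner B, 16.1 kcal/mol. The 46.3 kcal/mol of electronic energy to distort partner A, the 16.1 kcal/mol of electronic energy to distort partner B and the electronic interaction energy of -42.5 kcal/mol between them add up to the barrier of 19.9 kcal/mol in electronic energy above the separated molecules at B3LYP-D3(BJ)/def2-SVP in the gas phase. The step itself has a barrier in electronic energy above the separated molecules at ωB97X-D/def2-TZVP//B3LYP-D3(BJ)/def2-SVP in the gas phase that comes to 29.2 kcal/mol. The blind forecast of 38.0 kcal/mol for the barrier in electronic energy above the separated molecules at ωB97X-D/def2-TZVP//B3LYP-D3(BJ)/def2-SVP in the gas phase lies 8.8 kcal/mol over the calculated value.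

The geometry of the saddle point can now be taken bond by bond. On the carbon side of partner A, the optimised structures have H9-C9 measuring 1.11 Å at the reactant end of the path and H9-C9 measuring 1.35 Å at the transition state. The forecast of 1.35 Å for H9-C9 is exactly the calculated value and counts as a hit. On the oxygen side of partner B, the computed path has H7-O6 measuring 1.20 Å and H7-O6 measuring 0.98 Å at the product end of the path. The blind forecast of 1.25 Å for H7-O6 at the transition state is 0.05 Å longer than the calculated value and counts as a hit. The set is completed by H9-C2 measuring 1.34 Å and O7-H7 measuring 1.18 Å. The motion across the barrier belongs to a structure with a single imaginary frequency of 1474i cm-1. Within that mode, H7-O6 makes up 31% of the stretching of the four forming and breaking bonds in the imaginary mode, and O7-H7 makes up 29% of the stretching of the four forming and breaking bonds in the imaginary mode. For the two bonds to H9, H9-C2 makes up 21% of the stretching of the four forming and breaking bonds in the imaginary mode, and H9-C9 makes up 19% of the stretching of the four forming and breaking bonds in the imaginary mode.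

What of the electrons at this point? By bond order is meant the Wiberg bond order in the IAO basis, by charge the IAO charge, at B3LYP-D3(BJ)/def2-SVP. The frontier orbitals give a first orientation: the gap from the HOMO of partner A to the LUMO of partner B at B3LYP-D3(BJ)/def2-SVP, 5.6 eV, is smaller than the gap from the HOMO of partner B to the LUMO of partner A at B3LYP-D3(BJ)/def2-SVP, 9.1 eV. Between the partners, partner A has given up 0.24 e of charge at the transition state, and partner B has taken up 0.24 e of charge at the transition state. At the receiving carbon, the calculation has C2 with a charge of 0.35 e at the reactant end of the path beside C2 with a charge of 0.22 e at the transition state.

How far have the bonds come at the saddle point? The bond order of H9-C2 at the transition state, 0.46, and that of H7-O6, 0.42, are about the same, and the bond order of H9-C9 at the transition state, 0.46, and that of O7-H7, 0.45, are about the same. On average the four forming and breaking bonds stand at 50% of their change in bond order at the transition state, with a synchronicity of 0.99 at the transition state. At the transition state, H9-C2, H7-O6, H9-C9 and O7-H7 are about equally far along. Along the path the bonds change in one stage. On the position of the saddle point along the path, the blind forecast that the transition state would be central holds: the saddle point is central.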